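`CC(C)(c1c(F)c(F)c(F)c(F)c1F)[S@@H+:4][SiH2-:9]`

What sits on the sulfur, S4, in this case? You find three partners as drawn: the hydrogen H4, the silicon Si9, and a carbon that bears two methyl groups and a pentafluorophenyl ring. Here is the step, with the reacting atoms labelled: `CC(C)(c1c(F)c(F)c(F)c(F)c1F)[S@@H+:4][SiH2-:9]>>CC(C)(c1c(F)c(F)c(F)c(F)c1F)[S:4][SiH3:9]`. The step drawn here, read from left to right, is a shift of a hydrogen from sulfur to silicon in the Lewis adduct of a silylene with a single thiol molecule, the second half of the insertion into the S-H bond, computed in the gas phase.

Now walk through the left-hand side with me. What is this molecule? It is neutral overall, yet it holds two formal charges: S4 bears the plus charge and Si9 the minus charge, and these two atoms are bonded to each other. Si9 carries two hydrogens of its own, which gives it three bonds in all, counting the one to S4. And the ring? It has six carbon atoms, five of them with a fluorine each, and the sixth joined to the carbon that holds the two methyl groups.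

What stands on the right-hand side? You have a neutral sulfide with a silyl group, and you will find no formal charge on any atom. S4 has two bonds there, one to the carbon and one to Si9, and it carries no hydrogen. Si9 has four bonds, three to hydrogen and one to S4.

Which bond is new on the product side? Si9-H4 forms. Which bond is gone? S4-H4 breaks.

All energies are electronic energies in the gas phase; one set of geometries, optimised at B3LYP-D3(BJ)/def2-SVP, serves both levels; a reaction energy is the difference between the reactant and the product, each at its lowest located minimum. This step's reaction energy reads -41.3 kcal/mol at B3LYP-D3(BJ)/def2-SVP and -43.7 kcal/mol at ωB97M-V/def2-TZVP: the reaction energy shifts by -2.4 kcal/mol. For this class (141 counted steps), the median shift is -1.7 kcal/mol, with eight of ten between -2.5 kcal/mol and -0.9 kcal/mol; this step, one of those counted, lies inside that span. As to a further step of the class, the estimate of the reaction energy at ωB97M-V/def2-TZVP is the value at B3LYP-D3(BJ)/def2-SVP less 1.7 kcal/mol, give or take 0.8 kcal/mol (how far that span reaches from its median); it is the shift's spread that the margin measures: how near either level comes to the true value is another matter. Applied to this step, the rule turns -41.3 kcal/mol into -43.0 kcal/mol (less 1.7 kcal/mol); at ωB97M-V/def2-TZVP the calculation gives -43.7 kcal/mol, a gap of 0.7 kcal/mol, inside the margin; if the 1.7 kcal/mol is left out, the gap comes to 2.4 kcal/mol.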